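`C=C[C:7]#[N+:2][O-:6].CC[C:5](C)=[S:8]>>C=C[C:7]1=[N:2][O:6][C@:5](C)(CC)[S:8]1`

`C=C[C:7]#[N+:2][O-:6].C[C:5](C1CC1)=[S:8]>>C=C[C:7]1=[N:2][O:6][C@@:5](C)(C2CC2)[S:8]1`

One class holds both reactions shown: taken from left to right as drawn, either one is a 1,3-dipolar cycloaddition of a nitrile oxide to a thiocarbonyl group.

What stays the same in the ethyl member, the first reaction drawn, and the cyclopropyl member, the second, is the nitrile oxide on the left-hand side, `C=C[C:7]#[N+:2][O-:6]`. In it a vinyl group stands on C7, C7 is triply bonded to N2, and N2 is singly bonded to O6, with a formal positive charge on N2 and a formal negative charge on O6. Beside it stands a thioketone in which C5 is doubly bonded to S8 and carries a methyl group. The right-hand side of each reaction is one molecule with a ring of five atoms, joined in the sequence C7, N2, O6, C5, S8. Two bonds form: C7-S8 and O6-C5. C7-N2 is triple on the left-hand side and double on the right-hand side, and S8-C5 is double on the left-hand side and single on the right-hand side. The formal charges on N2 and O6 are gone. The one group changed is the ethyl group of the ethyl member, which the cyclopropyl member replaces with a cyclopropyl group. On both sides it sits directly on C5, an atom whose bonds change: on the left-hand side at the thiocarbonyl carbon, on the right-hand side at the ring carbon bonded to O6 and S8.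

The four reaction energies are electronic energies, computed at B3LYP-D3(BJ)/def2-SVP; either member's reaction energy is a difference between the separate, relaxed molecules of the two sides: right-hand side less left-hand side; the four numbers rest on the structures optimised in the gas phase; reaction energies are ranked with their signs, the more negative being the lower, and not ranked at 1.0 kcal/mol or less apart. Taken in the gas phase, the reaction energy is -42.8 kcal/mol in the ethyl member's case and -38.0 kcal/mol in the cyclopropyl member's; the difference comes to 4.8 kcal/mol, and the lower value belongs to the ethyl member. In a conductor-like polarizable continuum model of toluene the ethyl member shows a reaction energy of -41.6 kcal/mol, the cyclopropyl member one of -36.7 kcal/mol; the two differ by 4.9 kcal/mol, with the ethyl member the lower. On paper, the cyclopropyl member's reaction forwards and the ethyl member's backwards add up to an exchange, whose energy is the cyclopropyl member's reaction energy less the ethyl member's. On going from the gas phase to the conductor-like model of toluene the reaction energy of the ethyl member shifts by +1.2 kcal/mol, the one of the cyclopropyl member by +1.3 kcal/mol; the difference was +4.8 kcal/mol and becomes +4.9 kcal/mol: a change of 0.1 kcal/mol. For this class the count runs over 83 pairs, which draw on 59 reactions: a pair's difference changes by a median of 0.1 kcal/mol, against 1.0 kcal/mol for a reaction energy alone, both as sizes; in eight pairs out of ten the change is 0.5 kcal/mol or less; 55 pairs can be ranked in the gas phase, and in the conductor-like model of toluene the ranking is unchanged in 53, reversed in none and lost, as too close, in 2; this pair was itself counted for the class. If a pair is a new one of this class, take the difference in the conductor-like model of toluene to be its value in the gas phase: within 0.5 kcal/mol of that value eight times out of ten; the ranking is kept in 53 of 55 ranked pairs; single reaction energies are shifted at least twice as much, 1.0 kcal/mol against 0.1 kcal/mol in the median; the accuracy of the continuum model is not what these counts test. In this pair the difference changes by 0.1 kcal/mol, within the rule's 0.5 kcal/mol; and the ethyl member keeps the lower reaction energy from the gas phase to the conductor-like model of toluene.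

How often such an estimate holds was counted on some computed cases of the class; for further cases it may hold less often.

With the geometries unchanged, a better level, ωB97M-V/def2-TZVP, gives gas-phase reaction energies of -49.6 kcal/mol for the ethyl member and -45.6 kcal/mol for the cyclopropyl member.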